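`Clc1ccccc1[C:6]#[N+:5][O-:2].CC/[CH:1]=[CH:4]/C=O`

Two bonds have to be made: C6-C4 forms and O2-C1 forms. Nothing in the drawn structures has to be cut outright. The partners are `Clc1ccccc1[C:6]#[N+:5][O-:2]` and `CC/[CH:1]=[CH:4]/C=O`, and joining them gives `CC[C@H:1]1[O:2][N:5]=[C:6](c2ccccc2Cl)[C@@H:4]1C=O`. In the starting materials C6 carries the chlorinated aryl ring and a triple bond to N5, while O2 sits at the other end of that unit with a formal negative charge. C1 bears the ethyl group and C4 bears the aldehyde group. In the product C6-N5 drops to a double bond and C4-C1 drops to a single bond. At the saddle point the reacting atoms form a ring of five atoms, and the aldehyde carbonyl group is s-trans to the reacting C4-C1 double bond.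

What has to be fixed before any energy is quoted? The convention: barriers are counted from the separated molecules; unless something else is named they are given in electronic energy, in the gas phase, at B3LYP-D3(BJ)/def2-SVP. How high is the saddle point where the geometry was found? The optimised structures yield a barrier of 6.4 kcal/mol in electronic energy above the separated molecules at B3LYP-D3(BJ)/def2-SVP in the gas phase. And what lies on the product side? There the calculation finds a reaction energy of -38.7 kcal/mol in electronic energy between the separate, relaxed molecules of the two sides at B3LYP-D3(BJ)/def2-SVP in the gas phase.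

A sceptic now asks what remains of that barrier when the level is exchanged. Keeping the basis set of the geometry, the single points give a barrier of 6.7 kcal/mol in electronic energy above the separated molecules at PBE0-D3(BJ)/def2-SVP//B3LYP-D3(BJ)/def2-SVP in the gas phase. Against the starting value, going from B3LYP-D3(BJ)/def2-SVP to PBE0-D3(BJ)/def2-SVP//B3LYP-D3(BJ)/def2-SVP, in electronic energy in the gas phase, moves the barrier, counted from the separated molecules, by 0.3 kcal/mol, which counts as about the same.

What does the next level say? Its answer is a barrier of 12.4 kcal/mol in electronic energy above the separated molecules at M06-2X/6-311+G(d,p)//B3LYP-D3(BJ)/def2-SVP in the gas phase. Set beside the geometry's own level, going from B3LYP-D3(BJ)/def2-SVP to M06-2X/6-311+G(d,p)//B3LYP-D3(BJ)/def2-SVP, in electronic energy in the gas phase, raises the barrier, counted from the separated molecules, by 5.9 kcal/mol. With that same basis set, going from B3LYP-D3(BJ)/def2-SVP to ωB97X-D/6-311+G(d,p)//B3LYP-D3(BJ)/def2-SVP, in electronic energy in the gas phase, raises the barrier, counted from the separated molecules, by 6.0 kcal/mol.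

One level is left to question. Here the result is a barrier of 11.2 kcal/mol in electronic energy above the separated molecules at ωB97M-V/def2-TZVP//B3LYP-D3(BJ)/def2-SVP in the gas phase. As for the shift, going from B3LYP-D3(BJ)/def2-SVP to ωB97M-V/def2-TZVP//B3LYP-D3(BJ)/def2-SVP, in electronic energy in the gas phase, raises the barrier, counted from the separated molecules, by 4.8 kcal/mol.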